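Which groups sit on the reacting atoms as drawn? The reaction reads `O=[C:4]=[CH:1]Cl.CO[C:5](OC)=[CH2:8]>>CO[C:5]1(OC)[C:4](=O)[C@H:1](Cl)[CH2:8]1`.

As drawn, from left to right, this step is a [2+2] cycloaddition of a ketene with an alkene to a cyclobutanone.

What does the ketene `O=[C:4]=[CH:1]Cl` carry? C1 bears one chlorine atom and one hydrogen atom, and a double bond joins it to C4. C4 bears the oxygen atom, also by a double bond, and carries no further group.

What does the alkene `[CH2:8]=[C:5](OC)OC` carry? C5 bears two methoxy groups, each attached through its oxygen atom, and a double bond joins it to C8. C8 is a methylene end, with two hydrogen atoms and no other substituent. Both substituents of this molecule stand on the one alkene carbon.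

Which atoms of one molecule meet which atoms of the other? Two bonds form between the molecules. C1-C8 forms, joining the chlorine-bearing carbon of the ketene to the methylene end of the alkene. C4-C5 forms, joining the carbon that bears the oxygen atom to the carbon that bears both methoxy groups.

What becomes of the double bonds between the reacting carbons? C1-C4 drops to a single bond, and C5-C8 drops to a single bond. Nothing is split off: every atom of both molecules stands in the product.

What is new in the product `CO[C:5]1(OC)[CH2:8][C@@H:1](Cl)[C:4]1=O`? A four-membered carbon ring closes through C1, C4, C5 and C8, with the carbonyl group at C4. C1 is now a stereocentre, drawn in one configuration.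

Counted from the separated molecules; in this class two molecules meet at the saddle point; all at B3LYP-D3(BJ)/def2-SVP in the gas phase, the geometries and harmonic frequencies too.

Vibrations keep half a quantum each even at absolute zero: the zero-point energy; its change on the way to the saddle point goes into the barrier.

The barrier goes from 19.4 kcal/mol in electronic energy to 20.8 kcal/mol with zero-point energy: by +1.4 kcal/mol.

In the 86 reactions counted for this class the median correction is +1.4 kcal/mol, four in five from +0.9 kcal/mol to +1.9 kcal/mol.

What to try on a further reaction of the class: add 1.4 kcal/mol, allow a margin of 0.5 kcal/mol; at least four cases in five stayed inside that.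

19.4 kcal/mol plus 1.4 kcal/mol makes 20.8 kcal/mol; computed: 20.8 kcal/mol; the gap, 0.0 kcal/mol, lies inside the margin.

How often such an estimate holds was counted on some computed cases of the class; for further cases it may hold less often.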